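`C[C:3](O)([NH2:8])[CH2:5]C[C:1](O)=[O:6]`

As drawn, C3 of the reactant bears a methyl group, a hydroxyl group and the amino nitrogen N8, and C1 is the carbon of a carboxylic acid group, in the reaction `C[C:3](O)([NH2:8])[CH2:5]C[C:1](O)=[O:6]>>[H]/[N:8]=[C:3](/C)O.O[C:1]1([OH:6])C[CH2:5]1`. What changes in this step is this: a carbon-carbon bond forms, a hydrogen-oxygen bond forms, a carbon-carbon bond breaks, a hydrogen-nitrogen bond breaks, a carbon-nitrogen single bond becomes a double bond and a carbon-oxygen double bond becomes a single bond; the class of this step holds steps that start from one molecule, taken from a public data set and computed anew, that share one pattern of such changes with it. The class takes in which changing bonds share an atom and leaves out all else in a structure; in size the members go up to 10 non-hydrogen atoms. The reactant is one open chain of five carbons, in which the methylene C5 is attached directly to C3 and one further methylene lies between C5 and C1. N8 carries two hydrogens, and H8 is one of them; O6 is the carbonyl oxygen of the acid group, and the other oxygen there is a hydroxyl group. C3-C5 breaks and C5-C1 forms, which gives C5 a new partner in C1. N8-H8 breaks and O6-H8 forms, which hands H8 across from nitrogen to oxygen. C3-N8 rises to a double bond and C1-O6 drops to a single bond. At the saddle point the reacting atoms form a ring of six atoms, in the sequence H8, N8, C3, C5, C1, O6. Two molecules result. One is a three-membered carbon ring, and its C1 now bears two hydroxyl groups. In the other, C3 carries the methyl group, the hydroxyl group and the double bond to N8, and N8 one hydrogen. Both barriers are electronic energies in the gas phase, counted from the minimum at the reactant end of the path, on geometries from B3LYP-D3(BJ)/def2-SVP. Between B3LYP/def2-SVP and B3LYP-D3(BJ)/def2-SVP this step's barrier moves by +0.2 kcal/mol: from 74.3 kcal/mol to 74.5 kcal/mol. In its class, 60 steps computed alike, the same change comes to -0.8 kcal/mol in the median and to between -2.0 kcal/mol and +0.3 kcal/mol in eight of ten: this step lies inside that span. Here the allowance outweighs the class's median move, -0.8 kcal/mol; for a next step computed alike expect the barrier at B3LYP-D3(BJ)/def2-SVP within 1.2 kcal/mol of its barrier at B3LYP/def2-SVP plus the class's median: in the class itself that held for eight of ten or more of the steps. This step's own barriers, 74.3 kcal/mol at B3LYP/def2-SVP and 74.5 kcal/mol at B3LYP-D3(BJ)/def2-SVP, differ by 0.2 kcal/mol; adding the median gives 73.5 kcal/mol and leaves 1.0 kcal/mol: within the allowance; for this one step adding the median widens the miss. The 60 steps counted include this step.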